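Looking at `[BH3-:5][NH3+:8].C[C:7](C)=[N:4]c1ccoc1>>[BH2:5][NH2:8].C[CH:7](C)[NH:4]c1ccoc1`, the forecaster thought of two ends matched in polarity. It reasoned that H5 on boron would be hydride-like and would seek an electrophilic C7. It also reasoned that H8 on the ammonium nitrogen would be acidic and would go to the lone pair of N4.

The step drawn here, read from left to right, is a transfer of two hydrogens from an amine borane to an imine.

Partner A is `[BH3-:5][NH3+:8]`, which bears H5, H8, B5 and N8, and partner B is `C[C:7](C)=[N:4]c1ccoc1`, which bears N4 and C7.

Reading the drawing for my own notes: in partner A, B5 carries a formal minus charge and N8 a formal plus charge, with H5 on B5 and H8 on N8. In partner B, C7 bears two methyl groups and N4 bears a furan ring. Two bonds form, H8-N4 and H5-C7. Two bonds break, H8-N8 and B5-H5. As drawn, C7-N4 drops to a single bond.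

Back to the forecaster, who pictured a cyclic transition state with both hydrogens in motion. The forecaster reasoned that the two methyl groups would make C7 less electrophilic by donation. It argued that the furan ring would pull electron density from N4 and leave it a weaker base toward H8. The forecaster concluded that both effects would push the barrier up a little. For the geometry, the forecaster expected H5-C7 to stay long at the transition state, with B5-H5 stretched only in part. It reasoned that the proton transfer would lag and that the weak basicity of N4 would keep H8-N8 only mildly stretched. The forecaster judged that the transition state would be central, with bond formation still partial and the forming bonds still long.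

Now the calculation, starting from the saddle point itself, which has a single imaginary frequency of 1251i cm-1. H8-N4 makes up 43% of the stretching of the four forming and breaking bonds in the imaginary mode, and H8-N8 makes up 42% of the stretching of the four forming and breaking bonds in the imaginary mode.

Next, the carbon end of the path for H5. The optimised structures have H5-C7 at 1.11 Å at the product end of the path and H5-C7 at 1.54 Å at the transition state. The forecast of 1.48 Å for H5-C7 was 0.06 Å too short, which counts as a hit.

Then the nitrogen that holds H8 at the start. Here the structures show H8-N8 at 1.04 Å at the reactant end of the path and H8-N8 at 1.26 Å at the transition state. The forecast of 1.18 Å for H8-N8 was 0.08 Å too short, which counts as a hit.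

The remaining two bonds at the saddle point stand at H8-N4 at 1.32 Å and B5-H5 at 1.33 Å.

Now, how far have the bonds come? Bond orders are Wiberg bond orders in the IAO basis and charges are IAO charges, at B3LYP-D3(BJ)/def2-SVP. At the saddle point the calculation has an H8-N4 bond order of 0.42 at the transition state, an H5-C7 bond order of 0.31 and an H8-N8 bond order of 0.49. On the boron side, the optimised structure carries a B5-H5 bond order of 0.61, and the bond between boron and nitrogen stands at a B5-N8 bond order of 0.93. By these bond orders the proton transfer is ahead of the hydride transfer, so the forecaster's guess that it would lag does not hold. Along the path the bonds change in one stage. The four forming and breaking bonds have made 38% of their change in bond order on average at the transition state. The blind forecast that the transition state would be central does not hold: the transition state is early.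

A look at the charges on the boron side, each atom from the reactant end to the saddle point. H5 carries a charge of -0.06 e on H5 at the reactant end of the path and a charge of 0.01 e on H5 at the transition state. B5 carries a charge of -0.35 e on B5 at the reactant end of the path and a charge of -0.23 e on B5 at the transition state. On the orbital side, the gap from the HOMO of partner A to the LUMO of partner B at B3LYP-D3(BJ)/def2-SVP, 6.8 eV, is larger than the gap from the HOMO of partner B to the LUMO of partner A at B3LYP-D3(BJ)/def2-SVP, 6.0 eV.

Energies come next. Unless something else is named, an energy here is an electronic energy at ωB97M-V/def2-TZVP on geometries from B3LYP-D3(BJ)/def2-SVP in the gas phase, and a barrier is counted from the complex of the two partners. What does it cost to bring each partner into shape? The electronic distortion energy of partner A at B3LYP-D3(BJ)/def2-SVP in the gas phase, 29.5 kcal/mol, is larger than that of partner B, 9.8 kcal/mol. Facing that cost stands an electronic interaction energy of -34.0 kcal/mol between the two distorted partners at the transition state at B3LYP-D3(BJ)/def2-SVP in the gas phase. Across the whole step, the calculation places a -20.5 kcal/mol reaction energy in electronic energy between the minima at the two ends of the path at ωB97M-V/def2-TZVP//B3LYP-D3(BJ)/def2-SVP in the gas phase.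

Last question: how high is the climb?

On the geometries optimised at B3LYP-D3(BJ)/def2-SVP, the saddle point's and those of the minima on both sides, the barrier in electronic energy above the complex of the two partners in the gas phase comes to 19.7 kcal/mol at B3LYP-D3(BJ)/def2-SVP, 22.8 kcal/mol at M06-2X/6-311+G(d,p), 23.7 kcal/mol at M06-2X/6-31G(d), 24.8 kcal/mol at ωB97X-D/def2-TZVP and 25.3 kcal/mol at ωB97M-V/def2-TZVP. The blind forecast of 24.0 kcal/mol for the barrier in electronic energy above the complex of the two partners at ωB97M-V/def2-TZVP//B3LYP-D3(BJ)/def2-SVP in the gas phase was 1.3 kcal/mol too low, which counts as a hit.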